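The drawn structures set the question: `o1c(/[CH:1]=[CH:9]/[C:8](=O)C(=O)N2CCN(CC2)c2ccc(N3C(=O)O[C@@H](CNC(=O)C)C3)cc2F)ccc1.OCC[S-:3]>>c1ccoc1[C@@H:1](/[CH:9]=[C:8](\[O-])C(=O)N1CCN(CC1)c1c(F)cc(N2C(=O)O[C@@H](CNC(C)=O)C2)cc1)[S:3]CCO`. On the left, C8 carries a carbonyl oxygen and is joined to the amide carbonyl carbon on the piperazine nitrogen; C9 and C1 share a double bond, and C1 bears a furan ring. The partner is the hydroxyethanethiolate, whose S3 carries the negative charge. On the right, S3 is bonded to C1, C9 and C8 share a double bond, and the oxygen on C8 carries the negative charge. C1-S3 forms, C9-C1 and the carbonyl bond at C8 fall to single bonds, and C8-C9 becomes double. As drawn, the step is a conjugate addition of a thiolate to an unsaturated carbonyl compound.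

The forecaster was shown the drawings, the bonds that change, the method and what was asked, but no number. The forecaster argued that electron withdrawal by the amide carbonyl beside C8 would strongly activate the alkene. It reasoned that the furan ring on C1 should donate into the alkene and raise the barrier a little. A bare thiolate in the gas phase was expected to be a soft, reactive nucleophile. The forecaster judged that the main cost would be pyramidalisation at C1 and the loosening of contacts that hold the anion to its own hydroxyl group and to the substrate. The forecaster thought that wider delocalisation of the charge would help the transition state. The forecaster assumed that the large sulfur would have an easy long-range approach and that the forming bond would remain well stretched at the transition state.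

For the numbers that come next, gas-phase electronic energy is meant, counted from the partners' complex. The coordinates and energies were produced by OrbMol v2 (a neural network potential). The potential stands in for ωB97M-V/def2-TZVPD. A small network trained on similar steps at the potential's target DFT level corrected both geometries and energies. The step faces a barrier of 1.6 kcal/mol. The blind forecast of 5.0 kcal/mol for the barrier turned out 3.4 kcal/mol too high. For the step as a whole, the computation yields a -7.8 kcal/mol reaction energy from the first minimum to the last. A single arrangement and conformer of the partners was followed, and a lower one may exist.

Bonding at the saddle point comes next, and the charges and the Wiberg bond orders are from GFN2-xTB. The transition state shows C1-S3 with a bond order of 0.28 at the saddle point, C9-C1 with a bond order of 1.50 and C8-C9 with a bond order of 1.24. Between the partners, the substrate has taken up electron density at the transition state, and the hydroxyethanethiolate has given up electron density at the transition state. For the geometry of the forming bond, the optimised structures have a C1-S3 length of 1.89 Å at the path's product end and C1-S3 at 2.60 Å at the transition state. The forecast of 2.45 Å for C1-S3 turned out 0.15 Å too short. The drawing leaves out a hydrogen bond from a hydrogen on nitrogen to a hydroxyl oxygen, present at all three points. A hydrogen bond that is not drawn joins a hydroxyl hydrogen to S3 at all three points. In one direction, forward or back, the barrier lies near the method's error. The saddle point lies below the separated partners.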